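Start with what sits at the reacting atoms, and read it off the reaction as drawn: `O=[C:11]1[C@H:2]2[CH:8]=[C:3](F)[C@@H:1]([O:7]1)[CH:4]=[CH:10]2>>O=[C:11]=[O:7].F[c:3]1[cH:8][cH:2][cH:10][cH:4][cH:1]1`. As drawn, from left to right, this step is a retro-Diels-Alder loss of carbon dioxide from the bicyclic adduct of a 2-pyrone and an alkyne. Which groups do you find there? C2 bears one hydrogen and the carbonyl carbon C11, and its other two neighbours are the alkene carbons C8 and C10. C1 bears one hydrogen and the ring oxygen O7, and its other two neighbours are the alkene carbons C3 and C4. Fluorine stands on C3, right next to C1. How are these atoms tied up? C1 and C2 are the bridgeheads of the bicyclic reactant, linked by three bridges of two atoms each: C3 and C8, C4 and C10, O7 and C11. The last of these is the lactone bridge. Which bonds must break? Two: C2-C11 and C1-O7. What is new on the right? In carbon dioxide, O7-C11 rises to a double bond, and C11 now bears only its two oxygens. In fluorobenzene, the six carbons form a benzene ring, and C1 and C2 each bear a single hydrogen outside it. On geometries from B3LYP-D3(BJ)/def2-SVP throughout: electronic energies in the gas phase, with barriers from the reactant at its lowest located minimum. +4.8 kcal/mol: by so much this step's barrier moves from B3LYP-D3(BJ)/def2-SVP, 15.0 kcal/mol, to ωB97M-V/def2-TZVP, 19.8 kcal/mol. Eight of ten of the 357 steps of its class computed alike show a move between +4.3 kcal/mol and +5.3 kcal/mol, with a median of +4.8 kcal/mol: this step lies inside that span. In eight of ten or more of these steps the class's median, added to the barrier at B3LYP-D3(BJ)/def2-SVP, gave the barrier at ωB97M-V/def2-TZVP to within 0.5 kcal/mol: on a next step of the class computed alike allow for that much. If nothing is added, this step's barrier at B3LYP-D3(BJ)/def2-SVP is 4.8 kcal/mol off the one at ωB97M-V/def2-TZVP; adding the median gives 19.8 kcal/mol and leaves 0.0 kcal/mol: within the allowance. This step belongs to the 357 steps counted.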